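`C[S@:5](=[O:4])[S:7][CH:2](c1ccncc1)c1ccncc1`

Two pyridine rings and one hydrogen, H2, sit on C2 in the reaction as drawn, `C[S@:5](=[O:4])[S:7][CH:2](c1ccncc1)c1ccncc1>>C[S:5][OH:4].c1cc([C:2](c2ccncc2)=[S:7])ccn1`, and the fourth partner of C2 is S7. Each pyridine ring is joined to C2 through the ring carbon opposite its nitrogen. S7 links C2 to S5, the sulfinyl sulfur, which also bears a methyl group and the doubly bonded oxygen O4 and carries a drawn configuration. As drawn, from left to right, this step is a syn elimination of a thiosulfinate over five centres, giving a thiocarbonyl compound and a sulfenic acid.

The hydrogen H2 passes from C2 to O4: H2-C2 breaks and H2-O4 forms. S7-S5 breaks in the same step, which parts the reactant into two molecules. C2-S7 rises to a double bond, and S5-O4 drops to a single bond. One product is the sulfenic acid, in which S5 bears the methyl group and O4, and O4 bears the former H2. The other is the thiocarbonyl compound, in which C2 bears the two pyridine rings and the doubly bonded sulfur S7. S5 has three neighbouring atoms in the reactant and two in the sulfenic acid, and C2 has four in the reactant and three in the thiocarbonyl compound. At the saddle point the reacting atoms C2, S7, S5, O4 and H2 form a ring of five atoms.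

The zero of every barrier is the reactant at its lowest located minimum; all barriers rest on electronic energies from B3LYP-D3(BJ)/def2-SVP; no structure was relaxed in a solvent model: each such model acts on the gas-phase geometries as they are. For this step a barrier of 13.9 kcal/mol in a conductor-like polarizable continuum model of acetonitrile stands beside one of 13.8 kcal/mol in the SMD (solvation model based on density) continuum model of acetonitrile: the change of model shifts the barrier by -0.1 kcal/mol. Among the steps counted for the class, 89 in all, this change of model moves the barrier by -0.5 kcal/mol in the median; -0.7 kcal/mol to -0.3 kcal/mol covers eight of ten steps; this step is one of the counted; it lies above that span. With a further step of the class in view, to get the barrier in the SMD model of acetonitrile, take 0.5 kcal/mol off the one in the conductor-like model of acetonitrile; the margin on that is 0.2 kcal/mol, the span's greatest distance from the median; the margin speaks of the shift alone and leaves open whether either model is right. This step's barrier by the rule is 13.9 kcal/mol less 0.5 kcal/mol, which is 13.4 kcal/mol, beside 13.8 kcal/mol computed in the SMD model of acetonitrile; the two lie 0.4 kcal/mol apart, outside the margin; with nothing taken off the gap would be 0.1 kcal/mol: on this step the rule does worse than leaving the barrier as it is. The def2-SVP basis is too small for the bonds of oxidised sulfur. On the same geometries the more reliable ωB97M-V/def2-TZVP puts this step's gas-phase barrier 10.5 kcal/mol higher than B3LYP-D3(BJ)/def2-SVP does.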